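The two partners are `C[C:6](=[O:4])O` and `N[C:3](=[O:9])O`. In the first, the carbonyl carbon C6 carries a methyl group and a hydroxyl group and is doubly bonded to O4. In the second, the carbonyl carbon C3 carries an amino group and a hydroxyl group and is doubly bonded to O9. The product `CC1(O)OC(N)(O)O1` is a ring of four atoms in which carbon and oxygen alternate.

Which bonds must change to get there? C6-O9 forms and O4-C3 forms. C6-O4 drops to a single bond, and C3-O9 drops to a single bond. The reacting atoms themselves make up the ring of four at the transition state.

What would one expect from the structures alone? The forecaster reasoned that a thermal four-centre closure is disfavoured by its orbitals, and that the product gives up both carbonyl groups, so the barrier should be high. The forecaster argued that the amino group on C3 feeds electron density into its carbonyl group, so that O9 should be the better nucleophile and C3 a poor electrophile. The forecaster held that the methyl group gives C6 only weak support, so C6 should be the better electrophile. C6-O9 was therefore expected to change before O4-C3. The forecaster thought that the ring gains stability only once both new bonds are there, so the transition state should be late. The forecaster pictured no intermediate on the descent, so the path should run in one stage.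

Two conventions come before the numbers. For the energies, the level is B3LYP-D3(BJ)/def2-SVP in the gas phase and the energies are given in electronic energy, unless something else is named; a barrier is counted from the complex of the two partners. For the bonds, by bond order is meant the Wiberg bond order in the IAO basis.

How high is the climb? The calculation gives a barrier of 57.9 kcal/mol in electronic energy above the complex of the two partners at B3LYP-D3(BJ)/def2-SVP in the gas phase. A second treatment on the same geometries gives a barrier of 54.3 kcal/mol in electronic energy above the complex of the two partners at ωB97M-V/def2-TZVP//B3LYP-D3(BJ)/def2-SVP in the gas phase. On the height, the blind forecast of 44.0 kcal/mol for the barrier in electronic energy above the complex of the two partners at B3LYP-D3(BJ)/def2-SVP in the gas phase came out 13.9 kcal/mol too low.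

Where do the two new bonds stand at the top of the path? The calculation finds that 59% into the stretch of the path in which the bonds change, the electronic energy at B3LYP-D3(BJ)/def2-SVP in the gas phase stands at 57.9 kcal/mol above the complex of the two partners; C6-O9 is 1.58 Å long (bond order 0.64), O4-C3 is 1.95 Å long (0.30). On the position of that point, the blind forecast that the transition state would be late does not hold: judged by how far the bond changes have come, the transition state is central.

How do the two new bonds compare there, and what can be said of their sequence? According to the calculation, at the transition state, O4-C3 is less advanced than C6-O9. On the sequence along the whole path, the blind forecast that C6-O9 would change before O4-C3 along the path has the numbers leaning in its favour: they put C6-O9 ahead, though not by enough on every measure for a firm call.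

What remains is the product end, where both ring bonds are worth looking at again beside the energy. The calculation finds that 99% into the stretch of the path in which the bonds change, the electronic energy at B3LYP-D3(BJ)/def2-SVP in the gas phase stands at 47.6 kcal/mol above the complex of the two partners; C6-O9 is 1.44 Å long (bond order 0.87), O4-C3 is 1.52 Å long (0.77).

Does anything interrupt the way between the two ends? On the shape of the path, the blind forecast that the path would run in one stage holds: the path runs in one stage.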